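Which bonds have to be made and which broken in `c1cc(ccc1OC[C@@H]1OC1)C(=O)/[CH:9]=[CH:4]/c1cccs1.[CH:7]1C[CH:8]=[CH:5][CH:1]=1.FC(c1cc(C(F)(F)F)cc(c1)NC(NC1CCCCC1)=S)(F)F>>c1ccsc1[C@@H:4]1[C@@H:9](C(c2ccc(OC[C@@H]3OC3)cc2)=O)[C@@H:7]2[CH:1]=[CH:5][C@H:8]1C2.N(C(Nc1cc(C(F)(F)F)cc(c1)C(F)(F)F)=S)C1CCCCC1`? C4-C8 and C9-C7 have to form, and no connection between atoms has to break outright. Alongside them, C9-C4 becomes single, C8-C5 and C1-C7 drop to single bonds, and C5-C1 turns into a double bond. All but the first of these changes lie in the ring of the cyclopentadiene, where a methylene carbon joins C8 to C7.

What sits on the reacting atoms? C9 bears the carbonyl carbon, and that carbonyl is joined to a benzene ring carrying an ether side chain with an epoxide. C4 bears the thiophene ring. In the product the methylene carbon bridges C8 and C7, and C1 and C5 share the remaining double bond. The aryl cyclohexyl thiourea is drawn unchanged on both sides.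

The drawing shows a Diels-Alder reaction of an unsaturated carbonyl compound with a thiourea beside it. The neural network potential OrbMol v2 yielded energies and coordinates. The potential was trained to match ωB97M-V with def2-TZVPD. Geometries and energies both carry a correction from a small network trained on like steps at the potential's target DFT level.

The substituents differ at the two ends of C9-C4, so the new bonds need checking one by one. Are C4-C8 and C9-C7 equal in length at the saddle point, or does one stand shorter? The optimised structure of the transition state has 2.14 Å for C4-C8 and 2.29 Å for C9-C7 at the saddle. A distance says little without a reference, so what are these bonds in the product? The computation yields C4-C8 of length 1.56 Å at the path's end and a C9-C7 distance of 1.57 Å at the end of the path.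

A distance is one measure, and the bonding is another. The Wiberg bond orders come from GFN2-xTB. What does that measure say of the forming bonds? The saddle point carries C4-C8 with a bond order of 0.34 at the saddle point and C9-C7 with a bond order of 0.25. And what of C9-C4, a double bond as drawn in the reactant? The same structure has C9-C4 with a bond order of 1.39 at the transition state. The ring of the cyclopentadiene needs its own check, and the transition state shows C8-C5 with a bond order of 1.44, C1-C7 with a bond order of 1.48 and C5-C1 with a bond order of 1.40.

Only now comes the question of energy.

Barriers are counted from the reactant-side minimum, as gas-phase electronic energy; at the reactant end the molecules form one complex.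

How high is the saddle point? The computation gives an 18.7 kcal/mol barrier. And what of the product side? For the whole step there is a reaction energy of -22.9 kcal/mol between the two end minima, the products staying together as one complex. Only one starting conformer and arrangement of the partners was followed. The carbonyl group on the alkene lies away from the diene (exo), and the other approach is not told here.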